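`FC(F)(F)[C:6]#[CH:7].C[S:3][OH:9]>>C[S@@:3](/[CH:7]=[CH:6]/C(F)(F)F)=[O:9]`

`C[C:6]#[CH:7].C[S:3][OH:9]>>C/[CH:6]=[CH:7]/[S@:3](C)=[O:9]`

The two reactions drawn here belong to one class: read from left to right, each is a syn addition of a sulfenic acid to an alkyne over five centres, giving the vinyl sulfoxide.

The single change between the trifluoromethyl member and the methyl member is the group on C6: a trifluoromethyl group in the trifluoromethyl member, a methyl group in the methyl member. Each alkyne is terminal, with its triple bond between C6 and C7 and a hydrogen on C7. The partner is the same in both reactions: a sulfenic acid in which S3 bears a methyl group and the hydroxyl oxygen O9, with H9 on O9. Two bonds form, C6-H9 and C7-S3, and one breaks, O9-H9. The varied group therefore stands directly on a reacting atom that takes on a new bond. The products are vinyl sulfoxides, with a double bond between C6 and C7 and with S3 on C7, double-bonded to O9.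

For either member a barrier is the height above the separated molecules; the barriers are given in electronic energy, in the gas phase; a gap is called only where it is larger than 1.0 kcal/mol; the energies at both levels rest on the geometries optimised at B3LYP-D3(BJ)/def2-SVP.

At B3LYP/def2-SVP the calculation gives 8.2 kcal/mol for the trifluoromethyl member and 16.1 kcal/mol for the methyl member: the trifluoromethyl member has the lower barrier, by 7.9 kcal/mol.

For the trifluoromethyl member the barrier at B3LYP-D3(BJ)/def2-SVP is 3.3 kcal/mol, for the methyl member it is 11.3 kcal/mol: the two lie 8.0 kcal/mol apart, and the trifluoromethyl member has the lower barrier.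

From B3LYP/def2-SVP to B3LYP-D3(BJ)/def2-SVP the trifluoromethyl member's barrier moves by -4.9 kcal/mol and the methyl member's by -4.8 kcal/mol; the methyl member's barrier less the trifluoromethyl member's makes a gap of +7.9 kcal/mol before the change and of +8.0 kcal/mol after, a move of 0.1 kcal/mol.

With 212 pairs of 169 reactions of this class counted, a barrier's move has a median size of 6.9 kcal/mol, a gap's move one of 0.5 kcal/mol, and eight of ten gaps move by no more than 1.2 kcal/mol; where the gap is called at B3LYP/def2-SVP, in 98 pairs, the order holds at B3LYP-D3(BJ)/def2-SVP in 79, turns in none and is too close to call in 19; this pair is one of those counted.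

Turning to a further pair of the class, take the gap at B3LYP/def2-SVP as the estimate of the gap at B3LYP-D3(BJ)/def2-SVP, usually to within 1.2 kcal/mol; a barrier by itself moves by 6.9 kcal/mol in the median, at least twice as far as a gap (0.5 kcal/mol); these numbers leave aside how near either level comes to the truth.

The gap of this pair moves by 0.1 kcal/mol, which lies within the 1.2 kcal/mol that covers eight cases of ten; the order of the two holds, with the trifluoromethyl member the lower at B3LYP/def2-SVP as at B3LYP-D3(BJ)/def2-SVP.

How often such an estimate holds was counted on some computed cases of the class; for further cases it may hold less often.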